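`C[CH2:1][OH:4].Fc1c(F)c(F)c([C:8](C(F)(F)F)=[O:9])c(F)c1F>>C[CH:1]=[O:4].Fc1c(F)c(F)c([C@@H:8](C(F)(F)F)[OH:9])c(F)c1F`

`C[CH2:1][OH:4].FC(F)(F)[C:8](C1OCCO1)=[O:9]>>C[CH:1]=[O:4].FC(F)(F)[C@H:8](C1OCCO1)[OH:9]`

Read from left to right, both reactions drawn here are of one class: each is an uncatalysed transfer of two hydrogens from an alcohol to a carbonyl group.

The single change between the two structures is the group on C8: the pentafluorophenyl member carries a pentafluorophenyl group there, and the 1,3-dioxolan-2-yl member a 1,3-dioxolan-2-yl group. The rest of the drawing is shared. Each reaction starts from ethanol, where C1 bears a methyl group, the hydroxyl oxygen O4 and H1, and O4 bears H4. The partner is a ketone with C8 as its carbonyl carbon and O9 as its carbonyl oxygen, and a trifluoromethyl group also stands on C8.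

The pentafluorophenyl group is a benzene ring with a fluorine on each of its five free ring carbons. The 1,3-dioxolan-2-yl group is a saturated five-membered ring of three carbons and two oxygens, attached through the carbon between the two oxygens.

In both members H1-C8 and H4-O9 form, while H1-C1 and O4-H4 break. C1-O4 rises to a double bond, and C8-O9 drops to a single bond. The varied group is bonded directly to C8, an atom that gains a bond. Ethanol ends up as acetaldehyde. The ketone ends up as a secondary alcohol: C8 now bears the former H1, the hydroxyl oxygen O9, the trifluoromethyl group and the varied group.

The two barriers have the same kind of zero: the separated molecules; all barriers here are electronic energies in the gas phase; the energies at both levels rest on the geometries optimised at B3LYP-D3(BJ)/def2-SVP; which barrier is the lower is said only for gaps over 1.0 kcal/mol.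

At M06-2X/def2-TZVP the barrier is 21.6 kcal/mol for the pentafluorophenyl member and 18.9 kcal/mol for the 1,3-dioxolan-2-yl member, a gap of 2.7 kcal/mol with the 1,3-dioxolan-2-yl member as the lower.

At ωB97M-V/def2-TZVP, the pentafluorophenyl member has a barrier of 22.4 kcal/mol and the 1,3-dioxolan-2-yl member one of 20.1 kcal/mol, a gap of 2.3 kcal/mol with the 1,3-dioxolan-2-yl member as the lower.

The change from M06-2X/def2-TZVP to ωB97M-V/def2-TZVP moves the pentafluorophenyl member's barrier by +0.8 kcal/mol and the 1,3-dioxolan-2-yl member's by +1.2 kcal/mol; the 1,3-dioxolan-2-yl member's barrier less the pentafluorophenyl member's makes a gap of -2.7 kcal/mol before the change and of -2.3 kcal/mol after, a move of 0.4 kcal/mol.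

Over 271 counted pairs, made of 267 reactions of this class, barriers move by 1.2 kcal/mol in the median, gaps by 0.2 kcal/mol, each taken without its sign; in eight of ten pairs the gap moves by 0.3 kcal/mol at most; of the 144 pairs with a called gap at M06-2X/def2-TZVP the order is the same at ωB97M-V/def2-TZVP for 133, the other way round for none and too close to call for 11; this pair is among those counted.

When a further pair of the class is taken up, take the gap at M06-2X/def2-TZVP as the estimate of the gap at ωB97M-V/def2-TZVP, usually to within 0.3 kcal/mol; against a gap's 0.2 kcal/mol, a barrier's own median move is 1.2 kcal/mol: twice as much or more; how true either level is lies outside these numbers.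

For this pair the gap's move is 0.4 kcal/mol: beyond the 0.3 kcal/mol that covers eight cases of ten; the pair's order holds: the 1,3-dioxolan-2-yl member has the lower barrier at M06-2X/def2-TZVP and at ωB97M-V/def2-TZVP.

How often such an estimate holds was counted on some computed cases of the class; for further cases it may hold less often.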